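Where between the open chain and the ring does the saddle point of this step lie? The step as drawn is `FC(F)(F)[C:4](=[CH2:9])[N-:1][N+:2]#[C:3]c1ccc(Cl)cc1>>FC(F)(F)[C:4]1=[N:1][N:2]=[C:3](c2ccc(Cl)cc2)[CH2:9]1`.

As drawn, from left to right, this step is a 1,5-electrocyclisation of an N-vinyl nitrile imine.

Reading along the chain, C9 is a methylene end, joined by a double bond to C4. C4 also bears the trifluoromethyl group and N1. N1 carries the formal negative charge and N2 the formal positive charge, and N2 is triply bonded to C3, which bears the para-chlorophenyl group. The product is a five-membered ring with two adjacent nitrogens. One bond forms, C3-C9, and none breaks. The drawing redistributes the remaining bonds: N1-C4 rises to a double bond, C4-C9 drops to a single bond, and C3-N2 goes from triple to double. Both of the substituents thus stand directly on atoms of the new ring, on C4 and on C3.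

Three questions are open. How close have C3 and C9 come at the saddle point? How far has each bond moved on its way to the drawn product? And has charge shifted between the two atoms that meet, given that the formal charges stand on N1 and N2?

The distance comes first. The optimised saddle point has C3-C9 measuring 2.38 Å at the transition state, against C3-C9 measuring 1.51 Å at the product end of the path.

For the bonding, the charges are IAO charges and the bond orders are of Wiberg's kind, in the IAO basis, at B3LYP-D3(BJ)/def2-SVP. The transition state has C3-C9 with a bond order of 0.34 at the transition state, and C3-C9 stands at 29% of its change in bond order. Around the closing ring, the same structure shows N1-C4 with a bond order of 1.34, C3-N2 with a bond order of 1.98 and C4-C9 with a bond order of 1.52.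

Now the charges on the two atoms that meet. The calculation places 0.07 e on C3 at the reactant end of the path, and 0.06 e on C3 at the transition state. At the other end of the new bond stand -0.36 e on C9 at the reactant end of the path, and -0.36 e on C9 at the transition state.

Back at the opening question, this is an early transition state, and the path runs in one stage.

What remains is the height of the climb and the place where the step ends. For these energies, unless the sentence names something else, read every energy as electronic energy at ωB97M-V/def2-TZVP on geometries from B3LYP-D3(BJ)/def2-SVP in the gas phase and every barrier as measured from the minimum at the reactant end of the path. The step has a barrier that comes to 15.2 kcal/mol above the minimum at the reactant end of the path, in electronic energy at ωB97M-V/def2-TZVP//B3LYP-D3(BJ)/def2-SVP in the gas phase. The ring then stands at the end of the path, with a reaction energy that comes to -48.0 kcal/mol between the minima at the two ends of the path, in electronic energy at ωB97M-V/def2-TZVP//B3LYP-D3(BJ)/def2-SVP in the gas phase.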